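What has to happen to the bonds, atom by atom, in this reaction: `COC(=O)[C:2](C#N)=[N+:5]=[N-:1].N#C[C:4]#[C:7]C#N>>COC(=O)[C@:2]1(C#N)[N:5]=[N:1][C:7](C#N)=[C:4]1C#N`?

The step drawn here, read from left to right, is a 1,3-dipolar cycloaddition of a diazo compound to an alkyne.

Two bonds form, C2-C4 and N1-C7, each joining one end of the diazo unit to one end of the alkyne. The drawing has no bond that breaks outright. In the diazo compound `COC(=O)[C:2](C#N)=[N+:5]=[N-:1]`, C2 is the carbon of that unit, and it carries a methyl ester group and a cyano group. C2 is double-bonded to N5, and N5 is bonded to the terminal N1. The drawing puts a formal positive charge on N5 and a formal negative charge on N1. The partner `N#C[C:4]#[C:7]C#N` has the triple bond C4-C7, and each of these two carbons carries one cyano group, so the two ends of the alkyne differ only in their labels.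

In the product `COC(=O)[C@:2]1(C#N)[N:5]=[N:1][C:7](C#N)=[C:4]1C#N`, the atoms C2, N5, N1, C7 and C4 make up a five-membered ring. C2-N5 drops to a single bond, and C4-C7, a triple bond in the alkyne, is a double bond in the ring. Neither N5 nor N1 carries a formal charge in the product. The only hydrogens are those of the methyl group of the ester. C2 now has four different neighbours: the ester carbon, the cyano carbon, N5 and C4, and the product is drawn with one configuration at this centre. C4 and C7 each have three neighbours, one of them a cyano carbon.

The zero of every barrier is the separated molecules; no structure was relaxed in a solvent model: each such model acts on the gas-phase geometries as they are; all barriers rest on electronic energies from B3LYP-D3(BJ)/def2-SVP. In the gas phase this step's barrier is 17.3 kcal/mol; in a conductor-like polarizable continuum model of toluene it is 17.6 kcal/mol; the shift with the change of medium is +0.3 kcal/mol. Taking the 739 counted steps of the class together, the median shift of the barrier is +1.0 kcal/mol; eight of ten lie between +0.1 kcal/mol and +1.7 kcal/mol; this step is one of the counted; it lies within that span. When a further step of the class is taken up, the barrier in the gas phase plus 1.0 kcal/mol serves as the estimate of the one in the conductor-like model of toluene; the margin on that is 0.9 kcal/mol, the span's greatest distance from the median; no error of a continuum model is in that margin, only the spread of the shift; the margin of this class is larger than half of its median shift (0.9 kcal/mol against 1.0 kcal/mol): in eight of ten counted steps the barrier shifts the same way, by +0.1 kcal/mol at one end and +1.7 kcal/mol at the other, so the class gives the direction and not the size. Carried out on this step, the rule gives 17.3 kcal/mol plus 1.0 kcal/mol, that is 18.3 kcal/mol; the calculation in the conductor-like model of toluene gives 17.6 kcal/mol; the gap, 0.7 kcal/mol, lies inside the margin; the barrier in the gas phase, left as it is, lies 0.3 kcal/mol from the value computed in the conductor-like model of toluene: nearer than the rule's estimate.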